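Notes to self, forecast against calculation. What the forecaster could see: the structures, the bonds that change, the level, the medium and what was asked. What it could not see: any number from the calculation.

The step as drawn: `C[C:4]1=[CH:6]CC[CH:2]=[CH:1]1.CNC(=O)[CH:7]=[CH2:5]>>CNC(=O)[C@@H:7]1[C@@H:6]2CC[C@@H:2]([CH:1]=[C:4]2C)[CH2:5]1`.

The step drawn here, read from left to right, is a Diels-Alder reaction.

Partner A is `C[C:4]1=[CH:6]CC[CH:2]=[CH:1]1`, which bears C1, C2, C4 and C6, and partner B is `[CH2:5]=[CH:7]C(=O)NC`, which bears C5 and C7.

Reading the drawing, partner A is a six-membered ring and its diene runs C6, C4, C1, C2. C4 carries the methyl group, C7 carries the methylcarbamoyl group and C5 is a methylene end. Two bonds form, C6-C7 and C2-C5. C6-C4, C1-C2 and C7-C5 each drop to a single bond, and C4-C1 rises to a double bond. The path treated in these notes is the exo one.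

The forecaster reasoned that the amide group was an electron-withdrawing activator on partner B. It expected an electron-rich partner A to meet an electron-poor partner B, and it expected the two new bonds to form unequally. The forecaster judged the unsubstituted C5 to be the more electrophilic end of partner B. C2-C5 should then be the shorter bond at the transition state. C6-C7 should be the longer one.

For the barrier, the forecaster reasoned that partner A would be sluggish because its ring held the diene ends apart. The forecaster thought that the methyl group on C4 pushed electron density toward C6. Joining C6 to C7 would then be the less favourable electronic match, which should add to the barrier. The forecaster concluded that the transition state would be central.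

Now to the calculation. The path has a single stage.

Start with the geometry of the saddle point. The optimised structure has C6-C7 measuring 2.41 Å at the transition state. The forecast of 2.36 Å for C6-C7 was 0.05 Å too short, which counts as a hit. The other new bond shows C2-C5 measuring 2.14 Å. The forecast of 2.18 Å for C2-C5 was 0.04 Å too long, which counts as a hit. For scale, the calculation has C6-C7 measuring 1.57 Å at the product end of the path and C2-C5 measuring 1.55 Å.

Next, how far the bonding has come. The bond orders are of Wiberg's kind, in the IAO basis and the charges are IAO charges, at B3LYP-D3(BJ)/def2-SVP. The two new bonds carry a C6-C7 bond order of 0.28 at the transition state and a C2-C5 bond order of 0.41. The framework of partner A carries a C4-C1 bond order of 1.34, a C6-C4 bond order of 1.49 and a C1-C2 bond order of 1.45. On partner B the computed structure has a C7-C5 bond order of 1.47. C6-C7 has covered 29% of the way to its product bond order, and C2-C5 has covered 41% of the way to its product bond order. On average the two forming bonds stand at 35% of their change in bond order. The blind forecast that the transition state would be central does not hold: the saddle point is early.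

Charge flow between the partners comes next. Partner A has given up 0.11 e of charge at the transition state, and partner B has taken up 0.11 e of charge at the transition state.

Then the energies. Here the level is ωB97M-V/def2-TZVP//B3LYP-D3(BJ)/def2-SVP in the gas phase, energies are told in electronic energy and a barrier is measured from the separated molecules, save where something else is named. Of the two frontier pairings, the gap from the HOMO of partner A to the LUMO of partner B at B3LYP-D3(BJ)/def2-SVP, 4.7 eV, is smaller than the gap from the HOMO of partner B to the LUMO of partner A at B3LYP-D3(BJ)/def2-SVP, 6.3 eV. On what each partner pays in geometry, the electronic distortion energy of partner A at B3LYP-D3(BJ)/def2-SVP in the gas phase, 21.2 kcal/mol, is larger than that of partner B, 9.3 kcal/mol. The same saddle point also has an electronic interaction energy of -19.1 kcal/mol between the two distorted partners at the transition state at B3LYP-D3(BJ)/def2-SVP in the gas phase. The step as a whole comes to a reaction energy of -39.7 kcal/mol in electronic energy between the separate, relaxed molecules of the two sides at ωB97M-V/def2-TZVP//B3LYP-D3(BJ)/def2-SVP in the gas phase.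

Two continuum media are worth a note as well. The barrier, counted from the separated molecules, rises by 2.0 kcal/mol on the way from the gas phase into the SMD (solvation model based on density) continuum model of toluene, at B3LYP-D3(BJ)/def2-SVP, in electronic energy. The barrier, counted from the separated molecules, rises by 2.4 kcal/mol on the way from the gas phase into the SMD (solvation model based on density) continuum model of acetonitrile, at B3LYP-D3(BJ)/def2-SVP, in electronic energy.

Finally the climb itself, back among the isolated molecules. On the geometries optimised at B3LYP-D3(BJ)/def2-SVP, the saddle point's and those of the minima on both sides, the barrier in electronic energy above the separated molecules in the gas phase comes to 11.5 kcal/mol at B3LYP-D3(BJ)/def2-SVP, 11.4 kcal/mol at B3LYP-D3(BJ)/6-31G(d), 16.6 kcal/mol at M06-2X/6-311+G(d,p), 14.5 kcal/mol at M06-2X/6-31G(d) and 19.1 kcal/mol at ωB97M-V/def2-TZVP. The blind forecast of 23.0 kcal/mol for the barrier in electronic energy above the separated molecules at ωB97M-V/def2-TZVP//B3LYP-D3(BJ)/def2-SVP in the gas phase was 3.9 kcal/mol too high.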